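To the forecaster, the ring oxygen seemed to walk from one carbon to another while it kept its hold on the nitrogen. The reactant `[O:1]=[c:5]1[o:2][nH][cH:8][c:6]1O` is a ring of five atoms in which O2 is bonded to the carbonyl carbon C5 and to the ring nitrogen. The product `[O:1]=[C:5]=[C:6](O)[CH:8]1N[O:2]1` holds a ring of three atoms made of C8, the nitrogen and O2, and beside it an open chain that runs from C6 through C5 to O1. Two bonds change as drawn: C5-O2 breaks and C8-O2 forms. The reacting atoms O2, C5, C6 and C8 make up a ring of four atoms at the saddle point.

How costly did the step look from the structures alone? The forecaster reasoned that the reactant ring would give up its delocalisation across the nitrogen, the carbonyl group and the enol. It thought that the small ring of the product, with its weak nitrogen-oxygen bond, should lie high in energy, and that the ketene end should add to the cost. The forecaster judged that the hydroxyl group on C6 and the nitrogen lone pair could help somewhat, but that they could not make up for what is given away. The barrier was guessed on these grounds.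

Where on the path would the saddle point sit? The forecaster argued that a step ending at so high an energy should have a transition state that resembles the product. It pictured the old carbon-oxygen bond as largely gone there, and it expected the new one to be stretched beyond a normal single bond yet already bonding.

What does the geometry look like? The path starts with C5-O2 at 1.38 Å at the reactant end of the path, and it ends with C8-O2 at 1.39 Å at the product end of the path. Between these two minima the calculation gives 1.81 Å for C8-O2 and 2.04 Å for C5-O2 at the transition state. The saddle point carries a single imaginary frequency of 724i cm-1, and in that motion C8-O2 makes up 83% of the stretching of the two forming and breaking bonds in the imaginary mode.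

How far has each bond changed at that point? A convention is needed for this question: by bond order is meant the Wiberg bond order in the IAO basis, by charge the IAO charge, at B3LYP-D3(BJ)/def2-SVP. The calculation gives a bond order of 0.46 for C8-O2 at the transition state and a bond order of 0.32 for C5-O2. In terms of progress, C5-O2 has covered 69% of the way to its product bond order, while C8-O2 has covered 45% of the way to its product bond order. As for the two of them, on average the two forming and breaking bonds stand at 57% of their change in bond order. The calculation also finds that the path has a single stage.

What happens to the charge on the migrating oxygen? The calculation gives a charge of -0.24 e on O2 at the reactant end of the path and then a charge of -0.41 e on O2 at the transition state. The carbon that receives it shows a charge of -0.10 e on C8 at the reactant end of the path and a charge of 0.17 e on C8 at the transition state.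

How high is the climb? On the energies, what follows is electronic energy at ωB97M-V/def2-TZVP on geometries from B3LYP-D3(BJ)/def2-SVP in the gas phase wherever nothing else is named, with each barrier counted from the minimum at the reactant end of the path. The calculation gives an 87.4 kcal/mol barrier in electronic energy above the minimum at the reactant end of the path at ωB97M-V/def2-TZVP//B3LYP-D3(BJ)/def2-SVP in the gas phase. The product side comes with a reaction energy of 55.7 kcal/mol in electronic energy between the minima at the two ends of the path at ωB97M-V/def2-TZVP//B3LYP-D3(BJ)/def2-SVP in the gas phase.

Now the verdicts, item by item. On the height: the blind forecast of 47.0 kcal/mol for the barrier in electronic energy above the minimum at the reactant end of the path at ωB97M-V/def2-TZVP//B3LYP-D3(BJ)/def2-SVP in the gas phase came out 40.4 kcal/mol too low. On the forming bond: the blind forecast of 1.75 Å for C8-O2 at the transition state came out 0.06 Å too short, which counts as a hit. On the breaking bond: the forecast of 2.05 Å for C5-O2 came out 0.01 Å too long, which counts as a hit. On the place of the saddle point along the path: the blind forecast that the transition state would be late does not hold: the saddle point is central.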